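Student: In `C=[C:5](C)[CH2:3][N:2](C)[CH:9]=O>>C[N:2]=[CH2:3].C=[C:5](C)[CH:9]=O`, where along the path does the transition state lie, and how high is the climb?

Tutor: Start with what is drawn. The reactant `C=[C:5](C)[CH2:3][N:2](C)[CH:9]=O` is a formamide. N2 carries a methyl group, the formyl carbon C9 and the methylene carbon C3. C3 is joined to C5, and C5 carries a methyl group and a terminal methylene group through a double bond. C9 carries an oxygen through a double bond and one hydrogen. The products are `[CH2:3]=[N:2]C` and `C=[C:5](C)[CH:9]=O`. Compare the two sides and the changes can be listed. C5-C9 forms. C3-C5 breaks. N2-C9 breaks. C3-N2 rises to a double bond. The reacting atoms N2, C3, C5 and C9 make a ring of four atoms at the transition state.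

What would one expect from these structures alone? A forecaster who saw no number reasoned that a ring this small should make the shift costly for a neutral molecule. It reasoned that the amide would have to give up its stabilisation, and that the imine and the enal would repay the lost carbon-carbon bond only in part. The forecaster thought that the methyl group on C5 and the carbonyl group on C9 would help somewhat, and its guessed barrier rested on that balance. The forecaster pictured C5 as the nucleophilic end of the alkene (probably a mistake, since in such an alkene that end is normally the terminal methylene carbon) and C9 as the electrophilic carbon, so it expected C5-C9 to change before C3-C5. It reasoned that the fragmentation would be completed only beyond the single transition state, so that the path should run in two stages. The transition state itself was expected to be central.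

Now follow the calculated path. Two conventions come before any number: energies are given in electronic energy at B3LYP-D3(BJ)/def2-SVP in the gas phase, unless something else is named, and a barrier is counted from the minimum at the reactant end of the path. Likewise, the bond orders are of Wiberg's kind, in the IAO basis and the charges are IAO charges.

Look at the four ring atoms near the reactant end of the stretch, and at the distance between C5 and C9 in particular. There, 2% into the stretch of the path in which the bonds change, the electronic energy at B3LYP-D3(BJ)/def2-SVP in the gas phase stands at 26.8 kcal/mol above the minimum at the reactant end of the path; C5-C9 is 2.38 Å long (bond order 0.03), C3-C5 is 1.57 Å long (0.98), N2-C9 is 1.40 Å long (1.08).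

Next, the position of the top. The transition state comes at 51% of the stretch of the path in which the bonds change. On that question, the blind forecast that the transition state would be central holds: judged by how far the bond changes have come, the transition state is central.

How high is the top? For this climb the calculation finds a barrier of 95.5 kcal/mol in electronic energy above the minimum at the reactant end of the path at B3LYP-D3(BJ)/def2-SVP in the gas phase. The second method, applied to the same geometries, yields a barrier of 98.5 kcal/mol in electronic energy above the minimum at the reactant end of the path at ωB97M-V/def2-TZVP//B3LYP-D3(BJ)/def2-SVP in the gas phase. Set against the first of these, the blind forecast of 62.0 kcal/mol for the barrier in electronic energy above the minimum at the reactant end of the path at B3LYP-D3(BJ)/def2-SVP in the gas phase was 33.5 kcal/mol too low.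

Beyond the top, look at what remains between C3 and C5, and at how N2 and C9 stand. Here, 76% into the stretch of the path in which the bonds change, the electronic energy at B3LYP-D3(BJ)/def2-SVP in the gas phase stands at 70.0 kcal/mol above the minimum at the reactant end of the path; C5-C9 is 1.61 Å long (bond order 0.90), C3-C5 is 2.32 Å long (0.07), N2-C9 is 1.89 Å long (0.33).

Do the bonds change one by one? Each has its own midpoint. C5-C9 reaches half of its change at 48% of the stretch of the path in which the bonds change. C3-C5 reaches half of its change at 46% of that stretch, and N2-C9 reaches half of its change at 54% of that stretch. As to the sequence, the blind forecast that C5-C9 would change before C3-C5 along the path stays open: the calculation does not settle it.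

The forecast that the path would run in two stages does not hold: the path runs in one stage.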